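In `C/[N+:7]([O-:3])=[CH:4]/c1ccc(F)cc1`, C4 carries a fluorinated phenyl ring and one hydrogen, and N7, next to it, carries a methyl group and O3 with its negative charge. In `C/[CH:9]=[CH:5]\C=O`, C5 carries a formyl group and C9 carries a methyl group. The step is drawn as `C/[N+:7]([O-:3])=[CH:4]/c1ccc(F)cc1.C/[CH:9]=[CH:5]\C=O>>C[N:7]1[O:3][C@@H:9](C)[C@@H:5](C=O)[C@@H:4]1c1ccc(F)cc1`.

As drawn, from left to right, this step is a 1,3-dipolar cycloaddition of a nitrone to an alkene.

Two bonds form: C4-C5 and O3-C9. The product holds a ring of five atoms.

What should these groups do to the barrier? From the structures one would expect the aryl group on C4 and the formyl group on C5 to lower it somewhat by conjugation. The methyl group on C9 should mildly hinder the new carbon-oxygen bond. The forecaster reasoned that an asynchronous transition state would keep the barrier down.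

What should the step release? Trading two pi bonds for two sigma bonds should give a strong gain in energy. The forecaster expected lost conjugation at the aryl ring and the formyl group to temper that gain. A densely substituted ring should temper it too.

How high is the barrier, then? Unless something else is named, barriers are counted from the separated molecules and given in electronic energy, in the gas phase, at ωB97M-V/def2-TZVP//B3LYP-D3(BJ)/def2-SVP. The calculation finds a 9.0 kcal/mol barrier at ωB97M-V/def2-TZVP//B3LYP-D3(BJ)/def2-SVP in the gas phase, in electronic energy, above the separated molecules. Concerning that height, the blind forecast of 14.5 kcal/mol for the barrier in electronic energy above the separated molecules at ωB97M-V/def2-TZVP//B3LYP-D3(BJ)/def2-SVP in the gas phase lies 5.5 kcal/mol over the calculated value.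

What does the same saddle point look like in other kinds of energy? With zero-point energy the calculation shows a 10.5 kcal/mol barrier at ωB97M-V/def2-TZVP//B3LYP-D3(BJ)/def2-SVP in the gas phase, in electronic energy with zero-point energy, above the separated molecules. Next comes a 9.9 kcal/mol barrier at ωB97M-V/def2-TZVP//B3LYP-D3(BJ)/def2-SVP in the gas phase, in enthalpy, above the separated molecules. The free energy brings a 24.1 kcal/mol barrier at ωB97M-V/def2-TZVP//B3LYP-D3(BJ)/def2-SVP in the gas phase, in free energy (harmonic, 1 atm), above the separated molecules. Going from electronic energy to free energy (harmonic, 1 atm) at B3LYP-D3(BJ)/def2-SVP in the gas phase raises the barrier, counted from the separated molecules, by 15.1 kcal/mol. Treating the low modes after Grimme gives a 24.7 kcal/mol barrier at ωB97M-V/def2-TZVP//B3LYP-D3(BJ)/def2-SVP in the gas phase, in free energy (low modes after Grimme, 1 atm), above the separated molecules.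

One choice remains. The standard state of a free energy names the reference concentration of each species, and for dissolved molecules that reference is the molar one. Moving the harmonic treatment to that state gives a 22.2 kcal/mol barrier at ωB97M-V/def2-TZVP//B3LYP-D3(BJ)/def2-SVP in the gas phase, in free energy (harmonic, 1 M), above the separated molecules. The low modes after Grimme give a 22.8 kcal/mol barrier at ωB97M-V/def2-TZVP//B3LYP-D3(BJ)/def2-SVP in the gas phase, in free energy (low modes after Grimme, 1 M), above the separated molecules.

Where does the step lead? The path ends with a reaction energy of -19.5 kcal/mol at ωB97M-V/def2-TZVP//B3LYP-D3(BJ)/def2-SVP in the gas phase, in electronic energy, between the minima at the two ends of the path. The same path shows a reaction energy of -8.8 kcal/mol at B3LYP-D3(BJ)/def2-SVP in the gas phase, in electronic energy, between the minima at the two ends of the path. The separated molecules show a reaction energy of -31.7 kcal/mol at ωB97M-V/def2-TZVP//B3LYP-D3(BJ)/def2-SVP in the gas phase, in electronic energy, between the separate, relaxed molecules of the two sides. The blind forecast of -27.0 kcal/mol for the reaction energy in electronic energy between the separate, relaxed molecules of the two sides at ωB97M-V/def2-TZVP//B3LYP-D3(BJ)/def2-SVP in the gas phase lies 4.7 kcal/mol over the calculated value.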